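A: Two bonds have to break in `CNC(=O)[C@H]1C[C@@H:3]2[CH:2]=[CH:4][C@@:1]1(C(=O)OC)[C:5](=O)[O:8]2>>CNC(=O)[C@H]1C[CH:3]=[CH:2][CH:4]=[C:1]1C(=O)OC.O=[C:5]=[O:8]`: C1-C5 and C3-O8. The fragment holding C5 and O8 leaves as carbon dioxide, and O8-C5 rises to a double bond. In the carbon ring that stays behind, C1-C4 and C2-C3 each rise to a double bond, and C4-C2 drops to a single bond. As drawn, from left to right, this step is a retro-Diels-Alder loss of carbon dioxide from the bicyclic adduct of a 2-pyrone and an alkene.

B: The ester group on C1 and the amide group on the neighbouring ring carbon stay as drawn, then. What is open? How high is the saddle point of this loss, and does one saddle point carry one barrier or several numbers?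

A: Several, so let us settle the convention: unless something else is named, an energy here is an electronic energy at ωB97M-V/def2-TZVP on geometries from B3LYP-D3(BJ)/def2-SVP in the gas phase, and a barrier is counted from the reactant at its lowest located minimum. On that footing, the saddle point stands at a 35.9 kcal/mol barrier in electronic energy above the reactant at its lowest located minimum at ωB97M-V/def2-TZVP//B3LYP-D3(BJ)/def2-SVP in the gas phase.

B: That is the bare electronic energy. What is the next rung?

A: Next on the ladder comes a 33.5 kcal/mol barrier in electronic energy with zero-point energy above the reactant at its lowest located minimum at ωB97M-V/def2-TZVP//B3LYP-D3(BJ)/def2-SVP in the gas phase.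

B: And enthalpy? The enthalpy of activation is the heat content of the saddle point minus that of the reactant, with vibrational and thermal energy counted in at constant pressure.

A: Enthalpy comes out as a 33.8 kcal/mol barrier in enthalpy above the reactant at its lowest located minimum at ωB97M-V/def2-TZVP//B3LYP-D3(BJ)/def2-SVP in the gas phase.

B: What does free energy make of the same saddle point?

A: The calculation has a 33.4 kcal/mol barrier in free energy (harmonic, 1 atm) above the reactant at its lowest located minimum at ωB97M-V/def2-TZVP//B3LYP-D3(BJ)/def2-SVP in the gas phase.

B: How do the low modes enter?

A: Their separate treatment yields a 33.2 kcal/mol barrier in free energy (low modes after Grimme, 1 atm) above the reactant at its lowest located minimum at ωB97M-V/def2-TZVP//B3LYP-D3(BJ)/def2-SVP in the gas phase.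

B: And the standard state?

A: Changing it, the harmonic treatment reaches a 33.4 kcal/mol barrier in free energy (harmonic, 1 M) above the reactant at its lowest located minimum at ωB97M-V/def2-TZVP//B3LYP-D3(BJ)/def2-SVP in the gas phase. For the other treatment of low modes, the entry is a 33.2 kcal/mol barrier in free energy (low modes after Grimme, 1 M) above the reactant at its lowest located minimum at ωB97M-V/def2-TZVP//B3LYP-D3(BJ)/def2-SVP in the gas phase.

B: From where do we count? The reactant is one molecule, with two partners nowhere in the drawing.

A: The minimum at the reactant end of the path is a starting point of its own. From there, the saddle point has a 35.9 kcal/mol barrier in electronic energy above the minimum at the reactant end of the path at ωB97M-V/def2-TZVP//B3LYP-D3(BJ)/def2-SVP in the gas phase.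

B: Where does the step lead?

A: The step has a -16.5 kcal/mol reaction energy in electronic energy between the minima at the two ends of the path at ωB97M-V/def2-TZVP//B3LYP-D3(BJ)/def2-SVP in the gas phase.

B: It also has a -20.8 kcal/mol reaction energy in electronic energy between the minima at the two ends of the path at B3LYP-D3(BJ)/def2-SVP in the gas phase.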